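`Br/[CH:2]=[CH:6]/[CH:4]=[CH2:7].CC(=O)[C:5](C)=[CH2:1]`

Six atoms make up the ring in which the bonds change: C7, C4, C6 and C2 of the bromodiene `Br/[CH:2]=[CH:6]/[CH:4]=[CH2:7]`, and C1 and C5 of the enone `CC(=O)[C:5](C)=[CH2:1]`. The diene is s-cis and the approach is endo. C7-C5 forms, joining the methylene end of the diene to the carbon that carries the methyl and acetyl groups. C2-C1 forms, joining the bromine-bearing carbon to the methylene end of the enone. C4-C6 rises to a double bond. C7-C4 drops to a single bond, C6-C2 drops to a single bond, and C5-C1 drops to a single bond. The product `CC(=O)[C@]1(C)CC=C[C@H](Br)C1` is a cyclohexene with two stereocentres.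

How high is the saddle point of this step, and how does the answer depend on the kind of energy that is quoted and on the level that supplies it? A convention comes first: the level is ωB97M-V/def2-TZVP//B3LYP-D3(BJ)/def2-SVP in the gas phase and the energies are given in electronic energy, unless something else is named; a barrier is counted from the separated molecules. Under that convention the calculation gives a barrier in electronic energy above the separated molecules at ωB97M-V/def2-TZVP//B3LYP-D3(BJ)/def2-SVP in the gas phase that comes to 19.5 kcal/mol.

The kinds of energy are taken in turn, starting from this bare electronic value. Zero-point energy is the vibrational energy that a molecule keeps even in its ground vibrational state. With this term included, the step has a barrier in electronic energy with zero-point energy above the separated molecules at ωB97M-V/def2-TZVP//B3LYP-D3(BJ)/def2-SVP in the gas phase that comes to 21.2 kcal/mol. The thermal terms then lead to a barrier in enthalpy above the separated molecules at ωB97M-V/def2-TZVP//B3LYP-D3(BJ)/def2-SVP in the gas phase that comes to 20.3 kcal/mol. What does the step to free energy do? For that step, going from electronic energy to free energy (harmonic, 1 atm) at B3LYP-D3(BJ)/def2-SVP in the gas phase raises the barrier, counted from the separated molecules, by 15.4 kcal/mol. The computed result is a barrier in free energy (harmonic, 1 atm) above the separated molecules at ωB97M-V/def2-TZVP//B3LYP-D3(BJ)/def2-SVP in the gas phase that comes to 34.9 kcal/mol. A different treatment of the low modes yields a barrier in free energy (low modes after Grimme, 1 atm) above the separated molecules at ωB97M-V/def2-TZVP//B3LYP-D3(BJ)/def2-SVP in the gas phase that comes to 35.3 kcal/mol. A change of the standard state alone, with the harmonic treatment kept, leaves a barrier in free energy (harmonic, 1 M) above the separated molecules at ωB97M-V/def2-TZVP//B3LYP-D3(BJ)/def2-SVP in the gas phase that comes to 33.0 kcal/mol. Both changes applied at once give a barrier in free energy (low modes after Grimme, 1 M) above the separated molecules at ωB97M-V/def2-TZVP//B3LYP-D3(BJ)/def2-SVP in the gas phase that comes to 33.4 kcal/mol.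

The second question concerns the level of theory on unchanged geometries. Side by side, keeping the structures of the saddle point and of the minima on both sides as B3LYP-D3(BJ)/def2-SVP gave them, the barrier in electronic energy above the separated molecules in the gas phase is 12.8 kcal/mol at B3LYP-D3(BJ)/def2-SVP, 15.6 kcal/mol at M06-2X/6-31G(d), 19.1 kcal/mol at M06-2X/def2-TZVP and 19.5 kcal/mol at ωB97M-V/def2-TZVP. Which shifts against the geometry's own level belong to these values? For the first of them, set against B3LYP-D3(BJ)/def2-SVP, M06-2X/6-31G(d)//B3LYP-D3(BJ)/def2-SVP raises the barrier, counted from the separated molecules, by 2.8 kcal/mol, both in electronic energy in the gas phase. For the second, set against B3LYP-D3(BJ)/def2-SVP, M06-2X/def2-TZVP//B3LYP-D3(BJ)/def2-SVP raises the barrier, counted from the separated molecules, by 6.3 kcal/mol, both in electronic energy in the gas phase.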